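`CC(=O)/[C:8](C)=[S+:7]/[O-:5].CS[CH:1]=[CH2:4]`

The ring in which the bonds change has five atoms: C1, C4, C8, S7 and O5. The drawn reaction shows where each of them comes from: `CC(=O)/[C:8](C)=[S+:7]/[O-:5].CS[CH:1]=[CH2:4]>>CS[C@@H:1]1[O:5][S:7][C@@:8](C)(C(C)=O)[CH2:4]1`. C1 and C4 are the two carbons of the alkene, and C1 carries the methylthio group. The sulfine supplies C8, S7 and O5, and C8 carries a methyl group and an acetyl group. Two bonds form, C8-C4 and O5-C1. C8-S7 drops to a single bond, and C4-C1 drops to a single bond.

The step drawn here, read from left to right, is a 1,3-dipolar cycloaddition of a sulfine (a thiocarbonyl oxide) to an alkene. This sulfine has two forms, and this step starts from the one with the larger group on carbon across from the oxygen; its barrier and reaction energy count from that form alone.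

The saddle point of this step has the exo shape, and the carbonyl group on C8 is s-trans. How high does that saddle point stand? Can one number say it? And what becomes of that number as the kind of energy changes?

The bare electronic energy comes first. The setting, unless another is named: electronic energy, ωB97M-V/def2-TZVP//B3LYP-D3(BJ)/def2-SVP, the gas phase, with a barrier measured from the separated molecules. The calculation arrives at a barrier of 18.0 kcal/mol in electronic energy above the separated molecules at ωB97M-V/def2-TZVP//B3LYP-D3(BJ)/def2-SVP in the gas phase.

What does vibration do to this figure? Zero-point energy is the energy of vibration that a molecule keeps even in its lowest state. With that term included, the step has a barrier of 19.8 kcal/mol in electronic energy with zero-point energy above the separated molecules at ωB97M-V/def2-TZVP//B3LYP-D3(BJ)/def2-SVP in the gas phase. As a shift, going from electronic energy to electronic energy with zero-point energy at B3LYP-D3(BJ)/def2-SVP in the gas phase raises the barrier, counted from the separated molecules, by 1.8 kcal/mol.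

Enthalpy is the next kind to ask about. Here the step has a barrier of 18.9 kcal/mol in enthalpy above the separated molecules at ωB97M-V/def2-TZVP//B3LYP-D3(BJ)/def2-SVP in the gas phase. Going from electronic energy to enthalpy at B3LYP-D3(BJ)/def2-SVP in the gas phase moves the barrier, counted from the separated molecules, by 0.9 kcal/mol: the two values count as about the same.

And the free energy? The same saddle point now stands at a barrier of 34.1 kcal/mol in free energy (harmonic, 1 atm) above the separated molecules at ωB97M-V/def2-TZVP//B3LYP-D3(BJ)/def2-SVP in the gas phase. As a shift, going from electronic energy to free energy (harmonic, 1 atm) at B3LYP-D3(BJ)/def2-SVP in the gas phase raises the barrier, counted from the separated molecules, by 16.1 kcal/mol.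

Does the treatment of the low modes change that figure? The step then has a barrier of 33.9 kcal/mol in free energy (low modes after Grimme, 1 atm) above the separated molecules at ωB97M-V/def2-TZVP//B3LYP-D3(BJ)/def2-SVP in the gas phase. As a shift, going from electronic energy to free energy (low modes after Grimme, 1 atm) at B3LYP-D3(BJ)/def2-SVP in the gas phase raises the barrier, counted from the separated molecules, by 15.9 kcal/mol.

One choice remains, the standard state. With the other standard state, the two treatments give a barrier of 32.2 kcal/mol in free energy (harmonic, 1 M) above the separated molecules at ωB97M-V/def2-TZVP//B3LYP-D3(BJ)/def2-SVP in the gas phase and a barrier of 32.0 kcal/mol in free energy (low modes after Grimme, 1 M) above the separated molecules at ωB97M-V/def2-TZVP//B3LYP-D3(BJ)/def2-SVP in the gas phase.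

Where does the step lead, once the ring has closed? The path ends with a reaction energy of -27.5 kcal/mol in electronic energy between the minima at the two ends of the path at B3LYP-D3(BJ)/def2-SVP in the gas phase. The step has a reaction energy of -26.6 kcal/mol in electronic energy between the minima at the two ends of the path at ωB97M-V/def2-TZVP//B3LYP-D3(BJ)/def2-SVP in the gas phase.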